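Bonds to make and break in `COC(OC)[C:1]#[N+:2][S-:3].C[C:6]#[C:7]C=O>>COC(OC)[c:1]1[n:2][s:3][c:7](C=O)[c:6]1C`: C1-C6 and S3-C7 form, none breaks outright, and the triple bonds C1-N2 and C6-C7 end up as ring bonds. As drawn, from left to right, this step is a 1,3-dipolar cycloaddition of a nitrile sulfide to an alkyne.

Note to self: read the two molecules atom by atom. The nitrile sulfide is `COC([C:1]#[N+:2][S-:3])OC`, with a chain of three atoms as its reacting part: C1, N2 and S3. C1 is triple-bonded to N2, and N2 is singly bonded to S3. Formal charges are drawn on two of the three: plus on N2, minus on S3. C1 carries one substituent, a dimethoxymethyl group, which is a carbon bearing one hydrogen and two methoxy groups. That carbon is on neither side of any bond in the list.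

The alkyne is `C[C:6]#[C:7]C=O`, and its two ends differ. C6 carries a methyl group. C7 carries a formyl group, whose carbon-oxygen double bond is drawn unchanged on both sides.

Now the pairing as drawn. The carbon end of the chain, C1, bonds to the methyl-bearing C6. The sulfur end, S3, bonds to the formyl-bearing C7. N2 sits in the middle of the chain and gets no new partner, and its single bond to S3 is drawn on both sides.

New in `COC(OC)[c:1]1[n:2][s:3][c:7](C=O)[c:6]1C` is a five-membered isothiazole ring, running C1, N2, S3, C7, C6, with no formal charges drawn. On it, C1 bears the dimethoxymethyl group, C6 the methyl group and C7 the formyl group.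

Geometries from B3LYP-D3(BJ)/def2-SVP; on them electronic energies in the gas phase, barriers from the separated molecules. At B3LYP-D3(BJ)/def2-SVP this step's barrier is 3.5 kcal/mol, at B3LYP-D3(BJ)/def2-TZVP 7.2 kcal/mol: a move by +3.7 kcal/mol. Eight of ten of the 298 steps of its class computed alike show a move between +1.8 kcal/mol and +3.4 kcal/mol, with a median of +2.4 kcal/mol: this step lies over the upper end of that span. The barrier at B3LYP-D3(BJ)/def2-SVP with the class's median added came within 1.0 kcal/mol of the barrier at B3LYP-D3(BJ)/def2-TZVP in eight of ten or more of these steps: allow for as much on a next step of the class. Held against this step: the sum, 5.9 kcal/mol, lies 1.3 kcal/mol from the barrier at B3LYP-D3(BJ)/def2-TZVP, 7.2 kcal/mol: outside the allowance.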